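Notes to self on this step: start with what hangs where. In `C1CC1[C:2]#[N+:9][O-:3]` a cyclopropyl group sits on C2, C2 is triply bonded to N9, and N9 carries O3. N9 has the formal plus charge and O3 the formal minus. The ends of this three-atom unit are C2 and O3, with N9 in the middle. In `c1coc([CH:4]=[S:7])n1` C4 holds one hydrogen, is double-bonded to S7 and sits directly on the oxazole ring, on the ring carbon between its oxygen and its nitrogen. S7 is terminal, with C4 as its only neighbour. The cyclopropyl group stays on C2 and the oxazole ring stays on C4 through the whole step as drawn: `C1CC1[C:2]#[N+:9][O-:3].c1coc([CH:4]=[S:7])n1>>c1coc([C@@H:4]2[O:3][N:9]=[C:2](C3CC3)[S:7]2)n1`.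

As drawn, from left to right, this step is a 1,3-dipolar cycloaddition of a nitrile oxide to a thiocarbonyl group.

Reading across to the right-hand side: two bonds form, C2-S7 and O3-C4. The atoms C4, O3, N9, C2 and S7 now make one ring. S7-C4 drops to a single bond, and C2-N9 is drawn triple on the left and double on the right. C4 is a stereocentre as drawn, with its hydrogen, the oxazole ring, O3 and S7 around it.

Now the path, and the conventions to go with it. Energies are given in electronic energy at B3LYP-D3(BJ)/def2-SVP in the gas phase and a barrier is counted from the complex of the two partners, unless something else is named. Alongside that, by bond order is meant the Wiberg bond order in the IAO basis, by charge the IAO charge.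

The two labels to watch are C2-S7 and O3-C4. Once 3% of the stretch of the path in which the bonds change lies behind, the electronic energy at B3LYP-D3(BJ)/def2-SVP in the gas phase has come to 3.6 kcal/mol above the complex of the two partners; C2-S7 measures 2.80 Å (bond order 0.06), O3-C4 measures 2.67 Å (0.06).

Where does the transition state lie? The transition state lies at 37% of the stretch of the path in which the bonds change. Judged by how far the bond changes have come at the transition state, 26% on average (under 40% early, over 60% late), the transition state is early; the per cent of the stretch says where it lies on the way, which is another measure.

And how high is the saddle point? The calculation gives a 7.5 kcal/mol barrier in electronic energy above the complex of the two partners at B3LYP-D3(BJ)/def2-SVP in the gas phase. Beside it stands an 8.3 kcal/mol barrier in electronic energy above the complex of the two partners at ωB97M-V/def2-TZVP//B3LYP-D3(BJ)/def2-SVP in the gas phase.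

Do C2-S7 and O3-C4 change together, or one after the other? Along the path O3-C4 lags behind C2-S7. C2-S7 is half changed at 49% of the stretch of the path in which the bonds change, and O3-C4 is half changed at 67% of that stretch. The path has a single stage.

Now C2-S7 and O3-C4 once more. Once 49% of the stretch of the path in which the bonds change lies behind, the electronic energy at B3LYP-D3(BJ)/def2-SVP in the gas phase has come to 6.1 kcal/mol above the complex of the two partners; C2-S7 measures 2.20 Å (bond order 0.51), O3-C4 measures 2.26 Å (0.30).

From the point at 49% of that stretch the energy has 31.1 kcal/mol yet to fall to the minimum at the product end of the path. For the step as a whole, the calculation has a reaction energy of -25.0 kcal/mol in electronic energy between the minima at the two ends of the path at B3LYP-D3(BJ)/def2-SVP in the gas phase. For steps of this kind the more reliable ωB97M-V/def2-TZVP puts the reaction energy about 10 kcal/mol lower than B3LYP-D3(BJ)/def2-SVP does, which would make it about -35 kcal/mol for this step.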